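In `C[C:2](=[O:6])[C-:5](C)[N+:9]#[C:7]C1OCCO1>>C[c:2]1[o:6][c:7](C2OCCO2)[n:9][c:5]1C` the bond to be made is C7-O6, and as drawn no bond has to be broken. As drawn, from left to right, this step is a ring closure of a C-acyl nitrile ylide to an oxazole.

What do the structures hold for that bond? In the reactant O6 is the carbonyl oxygen on C2, and C2 is bonded to C5, which carries a methyl group and the formal negative charge. C5 is bonded to N9, which carries the formal positive charge, and N9 stands in a triple bond to C7, the carbon that bears the dioxolane ring. So the chain from O6 to C7 runs through C2, C5 and N9, and its two ends meet in the new bond.

What does the product look like? It has a new ring of five atoms. Going round it, one meets O6, C7, N9, C5 and C2. In the drawing, C2-O6 drops to a single bond, C7-N9 drops from a triple to a double bond and C5-C2 gains double-bond character.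

Where do the energies come from? The saddle point of this closure and the minima on both sides were optimised at B3LYP-D3(BJ)/def2-SVP. B3LYP-D3(BJ)/6-31G(d) and M06-2X/6-311+G(d,p) enter as single points on those geometries. Two questions are open: what does each of these levels do to the barrier, and how high is the barrier at each? Unless something else is named, barriers are counted from the reactant at its lowest located minimum and given in electronic energy, in the gas phase, at B3LYP-D3(BJ)/def2-SVP.

What does a change of basis set alone do to the barrier? With B3LYP-D3(BJ)/def2-SVP as the reference, B3LYP-D3(BJ)/6-31G(d)//B3LYP-D3(BJ)/def2-SVP moves the barrier, counted from the reactant at its lowest located minimum, by no more than 0.1 kcal/mol, in electronic energy in the gas phase: the two values count as about the same.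

And a change of both functional and basis set? With B3LYP-D3(BJ)/def2-SVP as the reference, M06-2X/6-311+G(d,p)//B3LYP-D3(BJ)/def2-SVP gives a barrier, counted from the reactant at its lowest located minimum, that is 1.7 kcal/mol higher, in electronic energy in the gas phase.

How high is the barrier at each level? In the calculation, the barrier in electronic energy above the reactant at its lowest located minimum in the gas phase, always with the saddle point and the minima on both sides as optimised at B3LYP-D3(BJ)/def2-SVP, comes to 3.6 kcal/mol at B3LYP-D3(BJ)/def2-SVP, 3.5 kcal/mol at B3LYP-D3(BJ)/6-31G(d) and 5.3 kcal/mol at M06-2X/6-311+G(d,p).

What energy separates the two ends of the path? The closure comes with a -40.3 kcal/mol reaction energy between the reactant and the product, each at its lowest located minimum, in electronic energy at B3LYP-D3(BJ)/def2-SVP in the gas phase. Next stands a -41.1 kcal/mol reaction energy between the reactant and the product, each at its lowest located minimum, in electronic energy at B3LYP-D3(BJ)/6-31G(d)//B3LYP-D3(BJ)/def2-SVP in the gas phase. The last of the three levels has a -46.2 kcal/mol reaction energy between the reactant and the product, each at its lowest located minimum, in electronic energy at M06-2X/6-311+G(d,p)//B3LYP-D3(BJ)/def2-SVP in the gas phase.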